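`C=[C:2](C)[C:7](=O)OO[C:6](N)=[O:3]`

On the alkene carbon C2 sit a methyl group and a methylene end; the next carbon, C7, is a carbonyl carbon with a peroxide oxygen on it; and C6, at the other end of the peroxide link, carries an amino group and the doubly bonded oxygen O3, as drawn in `C=[C:2](C)[C:7](=O)OO[C:6](N)=[O:3]>>C=[C:2](C)[C:6]1(N)OO[C:7](=O)[O:3]1`. A carbon-carbon bond forms, a carbon-oxygen bond forms, a carbon-carbon bond breaks and a carbon-oxygen double bond becomes a single bond: this step and the other members of its class, steps that start from one molecule, taken from two public data sets and computed anew, share this pattern of bonds. Of a structure only the changing bonds, and which of them have an atom in common, decide on membership; 10 non-hydrogen atoms is the largest member's size. The reactant is an open-chain peroxide, and the product is an isomer of it with a ring. In the reactant the two peroxide oxygens stand between C7 and C6, and these two carbons share no bond and no common neighbour. C6-C2 forms and C7-C2 breaks, and the alkene carbon C2 ends up with C6 as its new carbon partner. C7-O3 forms and C6-O3 drops to a single bond, and O3 ends up bridging the two carbons. All four changes belong to the same step, and at the saddle point C2, C7, O3 and C6 make up a ring of four atoms. The new ring of the product has five members: C6, O3, C7 and the two peroxide oxygens. C6 is now a saturated carbon bearing the amino group, C2, O3 and a peroxide oxygen. C7 bears its carbonyl oxygen, O3 and the other peroxide oxygen, with no carbon attached. On geometries from B3LYP-D3(BJ)/def2-SVP throughout: electronic energies in the gas phase, with barriers from the minimum at the reactant end of the path. The barrier of this step: 77.4 kcal/mol at B3LYP-D3(BJ)/def2-SVP; 76.1 kcal/mol at ωB97M-V/def2-TZVP; the move, -1.3 kcal/mol. Of its class 119 steps are computed alike: for them that move has a median of -0.3 kcal/mol, and eight of ten lie between -3.0 kcal/mol and +3.2 kcal/mol: this step lies inside that span. The class's median move is small, -0.3 kcal/mol, so it is the allowance that counts; what carries over to a next step computed alike is the barrier at B3LYP-D3(BJ)/def2-SVP plus the class's median, with an allowance of 3.5 kcal/mol, as an estimate of the barrier at ωB97M-V/def2-TZVP: it held in eight of ten or more of these steps. If nothing is added, this step's barrier at B3LYP-D3(BJ)/def2-SVP is 1.3 kcal/mol off the one at ωB97M-V/def2-TZVP; the class's median added gives a sum of 77.1 kcal/mol, 1.0 kcal/mol away: within the allowance. The 119 steps counted include this step.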